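The reactant `COC[C:3]1=[CH:1][C@H:8](c2ccccc2)[N:2]=[N:4][CH2:6]1` carries a phenyl group on C8 and a methoxymethyl group on C3. Besides the phenyl group, C8 holds one hydrogen and is drawn with a defined configuration; C1 holds one hydrogen, and C6 is a methylene carbon. Neither nitrogen, N2 or N4, bears a substituent, and the two are adjacent in a ring of six atoms. The step as drawn is `COC[C:3]1=[CH:1][C@H:8](c2ccccc2)[N:2]=[N:4][CH2:6]1>>COC[C:3](/[CH:1]=[CH:8]\c1ccccc1)=[CH2:6].[N:2]#[N:4]`. As drawn, from left to right, this step is a retro-Diels-Alder loss of dinitrogen from a 3,6-dihydropyridazine to a diene.

In the ring of the reactant, C3 and C1 share a carbon-carbon double bond and N2 and N4 share a nitrogen-nitrogen double bond. C8 links N2 to C1, and C6 links N4 to C3. The product side holds two molecules: the open-chain diene `[CH2:6]=[C:3](/[CH:1]=[CH:8]\c1ccccc1)COC` and dinitrogen `[N:2]#[N:4]`. Two bonds break, C8-N2 and C6-N4, and the ring is opened at two places. No pair of atoms that is unbonded in the reactant is bonded in the products. C8-C1 rises to a double bond. C3-C6 rises to a double bond. C1-C3 drops to a single bond, and in the diene it joins those two double bonds. N4-N2 rises to a triple bond. The diene has a methylene end at C6, the methoxymethyl group on the inner carbon C3, and the phenyl group at the other end, on C8, which is now an alkene carbon with one hydrogen. The double bond C8-C1 is drawn with the phenyl group and C3 on the same side.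

All energies are electronic energies in the gas phase; reaction energies are differences between the separate, relaxed molecules of the two sides; both levels are run on one set of geometries, from B3LYP-D3(BJ)/def2-SVP. At B3LYP-D3(BJ)/def2-SVP this step's reaction energy is -30.8 kcal/mol; at ωB97M-V/def2-TZVP it is -33.9 kcal/mol: the reaction energy shifts by -3.1 kcal/mol. Within the class, over 345 counted steps, the same change of level shifts the reaction energy by -5.0 kcal/mol in the median, by -6.5 kcal/mol to -3.4 kcal/mol in eight of ten; among those counted, this step lies over that span. As to a further step of the class, its reaction energy at B3LYP-D3(BJ)/def2-SVP less 5.0 kcal/mol stands for the one at ωB97M-V/def2-TZVP; 1.6 kcal/mol is the margin (how far that span reaches from its median); it is the shift's spread that the margin measures: how near either level comes to the true value is another matter. Applied to this step, the rule turns -30.8 kcal/mol into -35.8 kcal/mol (less 5.0 kcal/mol); the calculation at ωB97M-V/def2-TZVP has -33.9 kcal/mol; the two values lie 1.9 kcal/mol apart, outside the margin.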